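I read the groups on the reacting atoms straight off the drawing: `COC(OC)/[CH:6]=[CH:7]\C.C[C:3](=[O:5])[O:2][OH:1]>>COC(OC)[C@H:6]1[C@@H:7](C)[O:1]1.C[C:3]([OH:5])=[O:2]`. C7 carries a methyl group. C6 carries a carbon with two methoxy groups on it. C6 and C7 share the double bond. In the other molecule, O1 carries H1 and is bonded to O2. O2 sits on C3, and C3 also holds the carbonyl oxygen O5 and a methyl group.

Now I commit to the bond changes. C7-O1 and C6-O1 form. O1-O2 breaks. O1-H1 breaks and H1-O5 forms. C6-C7 and C3-O5 drop to single bonds, and O2-C3 rises to a double bond. The product `COC(OC)[C@@H]1O[C@@H]1C` holds a three-membered ring. The other product is `CC(=O)O`.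

The step drawn here, read from left to right, is an epoxidation of an alkene by a peracid (the Prilezhaev reaction).

How high is the barrier? The forecaster reasoned that the nucleophilicity of the double bond would govern it. The methyl group was thought to raise that nucleophilicity modestly. The forecaster judged the carbon with two methoxy groups to be mildly withdrawing by induction. The barrier should then sit close to that of an ordinary disubstituted alkene, nudged upward. For the reaction energy, the forecaster reasoned that a weak oxygen-oxygen bond and the pi component of the double bond would be exchanged for two strong carbon-oxygen bonds. The forecaster expected that exchange to run strongly downhill.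

I need a convention before I place any energy. The setting, unless another is named: electronic energy, ωB97M-V/def2-TZVP//B3LYP-D3(BJ)/def2-SVP, the gas phase, with a barrier measured from the separated molecules.

The calculation finds a barrier that comes to 22.0 kcal/mol in electronic energy above the separated molecules at ωB97M-V/def2-TZVP//B3LYP-D3(BJ)/def2-SVP in the gas phase. The blind forecast of 16.5 kcal/mol for the barrier in electronic energy above the separated molecules at ωB97M-V/def2-TZVP//B3LYP-D3(BJ)/def2-SVP in the gas phase came out 5.5 kcal/mol too low.

I go on to the other kinds of energy. Zero-point energy comes next, with a barrier that comes to 21.8 kcal/mol in electronic energy with zero-point energy above the separated molecules at ωB97M-V/def2-TZVP//B3LYP-D3(BJ)/def2-SVP in the gas phase. Enthalpy brings a barrier that comes to 21.7 kcal/mol in enthalpy above the separated molecules at ωB97M-V/def2-TZVP//B3LYP-D3(BJ)/def2-SVP in the gas phase. Free energy brings a barrier that comes to 33.8 kcal/mol in free energy (harmonic, 1 atm) above the separated molecules at ωB97M-V/def2-TZVP//B3LYP-D3(BJ)/def2-SVP in the gas phase.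

The treatment after Grimme places each vibration's entropy between that of a harmonic oscillator and that of a free rotor, the softer the vibration the closer to the rotor, and it keeps zero-point energy and enthalpy harmonic. With it I read a barrier that comes to 34.8 kcal/mol in free energy (low modes after Grimme, 1 atm) above the separated molecules at ωB97M-V/def2-TZVP//B3LYP-D3(BJ)/def2-SVP in the gas phase.

The standard state is my last switch. I note a barrier that comes to 31.9 kcal/mol in free energy (harmonic, 1 M) above the separated molecules at ωB97M-V/def2-TZVP//B3LYP-D3(BJ)/def2-SVP in the gas phase. Beside it I note a barrier that comes to 33.0 kcal/mol in free energy (low modes after Grimme, 1 M) above the separated molecules at ωB97M-V/def2-TZVP//B3LYP-D3(BJ)/def2-SVP in the gas phase.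

Where does the step lead? I first take a reaction energy that comes to -52.9 kcal/mol in electronic energy between the minima at the two ends of the path at B3LYP-D3(BJ)/def2-SVP in the gas phase. I then take a reaction energy that comes to -55.0 kcal/mol in electronic energy between the minima at the two ends of the path at ωB97M-V/def2-TZVP//B3LYP-D3(BJ)/def2-SVP in the gas phase. The calculation also holds a reaction energy that comes to -51.6 kcal/mol in electronic energy between the separate, relaxed molecules of the two sides at ωB97M-V/def2-TZVP//B3LYP-D3(BJ)/def2-SVP in the gas phase. The blind forecast of -56.0 kcal/mol for the reaction energy in electronic energy between the separate, relaxed molecules of the two sides at ωB97M-V/def2-TZVP//B3LYP-D3(BJ)/def2-SVP in the gas phase came out 4.4 kcal/mol too low.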